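Question: for the reaction `C[CH2:9][NH:5]C(O)(O)[C:2](O)=[O:7].[OH2:8]>>C[CH2:9][OH:8].OC1(O)[C:2](O)([OH:7])[NH:5]1`, what would a reader of the bare structures forecast for the barrier, for the two bonds at C9 and for the look of the transition state, and what does the calculation give?

The forecaster reasoned that water should be a weak nucleophile toward an unactivated primary alkyl carbon. It reasoned that an amine nitrogen should be a poor leaving group in a neutral substitution, and that only the new bond from N5 to C2 could compensate for its departure. The forecaster argued that closing a three-membered ring would be costly, and that the transfer of H8 to O7 would add a cost of its own. From these reasons the forecaster concluded that the barrier should be high. At C9 the forecaster pictured a roughly symmetric displacement, and it expected C9-O8 and N5-C9 both to be stretched beyond normal values. The forecaster judged that bond making and bond breaking at C9 would be comparably advanced and that the ring closure would be only partly developed. The forecaster concluded that the transition state should be central.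

Now the structures themselves. The reactants are `C[CH2:9][NH:5]C(O)(O)[C:2](O)=[O:7]` and `[OH2:8]`; the products are `C[CH2:9][OH:8]` and `OC1(O)[C:2](O)([OH:7])[NH:5]1`. Between the two sides C2-N5 forms, O7-H8 forms and C9-O8 forms, while H8-O8 breaks and N5-C9 breaks. In the reactant C2 carries a double bond to O7, and in the product O7 is a hydroxyl oxygen bearing the former H8. The reacting atoms C2, N5, C9, O8, H8 and O7 form a ring of six at the transition state.

For the geometry the calculation gives 1.59 Å for C2-N5 and 1.48 Å for O7-H8 and 2.26 Å for C9-O8 and 1.04 Å for H8-O8 and 2.49 Å for N5-C9 at the transition state.

How far has each bond changed there? A word on the measure: bond orders are Wiberg bond orders in the IAO basis and charges are IAO charges, at B3LYP-D3(BJ)/def2-SVP on the data set's geometries. Around nitrogen, C2-N5 stands at 74% of its change in bond order at the transition state, and N5-C9 stands at 71% of its change in bond order. Around the water oxygen, C9-O8 stands at 31% of its change in bond order, and H8-O8 stands at 27% of its change in bond order. For the proton's new partner, O7-H8 stands at 27% of its change in bond order. At the substitution centre, at the transition state, C9-O8 is less advanced than N5-C9. Bond breaking at C9 thus runs ahead of bond making, against the forecast that the two would be comparably advanced. Over the whole set, the several forming and breaking bonds have made 46% of their change in bond order on average at the transition state. The calculation also gives C2-O7 with a bond order of 1.25. The ethyl carbon caught between its two partners carries 0.00 e on C9, beside -0.49 e on N5 and -0.63 e on O8.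

Next the energies, and their convention: the level is B3LYP-D3/TZVP in the gas phase and the energies are given in electronic energy, unless something else is named; a barrier is counted from the separate reactants, each as the data set optimised it on its own. The energies are the RGD1 data set's own, at B3LYP-D3/TZVP; the set assigned the saddle point to this reaction with a trained classifier and reports no path followed from it at a DFT level; bond orders and charges are ours, at B3LYP-D3(BJ)/def2-SVP on the data set's geometries. The calculation gives a barrier in electronic energy at B3LYP-D3/TZVP in the gas phase (above the separate reactants, each as the data set optimised it on its own) that comes to 96.0 kcal/mol. For the balance of the two sides it gives a 44.2 kcal/mol reaction energy in electronic energy at B3LYP-D3/TZVP in the gas phase (between the molecules of the two sides, each as the data set optimised it on its own). For the back reaction it gives a 51.8 kcal/mol reverse barrier in electronic energy at B3LYP-D3/TZVP in the gas phase (above the separate products, each as the data set optimised it on its own).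

The verdicts, item by item. On the forming bond at C9: the blind forecast of 1.95 Å for C9-O8 at the transition state came out 0.31 Å too short. On the breaking bond at C9: the forecast of 2.10 Å for N5-C9 came out 0.39 Å too short. On the place of the saddle point between the two sides: the blind forecast that the transition state would be central holds: this is a central transition state. On the height of the barrier: the blind forecast of 52.0 kcal/mol for the barrier in electronic energy at B3LYP-D3/TZVP in the gas phase (above the separate reactants, each as the data set optimised it on its own) came out 44.0 kcal/mol too low.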